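Begin at the reactant end of the path, where every bond stands as drawn: `Fc1ccc([C:6]#[N+:2][CH2-:9])cc1.c1coc(C[C:7]#[CH:4])n1>>Fc1ccc([C:6]2=[N:2][CH2:9][C:7](Cc3ncco3)=[CH:4]2)cc1`

Take the left side first. C6 carries the fluorinated benzene ring and a triple bond to N2, and N2 bears the formal positive charge. N2 is also bonded to C9, a methylene end with the formal negative charge. In the other molecule, C7 and C4 share a triple bond. C4 is the terminal carbon with its hydrogen, and C7 carries a methylene link to a five-membered ring that holds oxygen and nitrogen.

Now look across the arrow. Two bonds form, C6-C4 and C9-C7. C6 and C9 are the outer atoms of the chain through N2, and C4 and C7 are the two carbons of the triple bond, so each outer atom meets one alkyne carbon. C4-C7 and C6-N2 are each drawn triple on the left and double on the right. On the right, C4 keeps its hydrogen, C7 keeps its methylene link, and C9 stands between N2 and C7. The product holds a five-membered ring with one nitrogen in it.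

As drawn, from left to right, this step is a 1,3-dipolar cycloaddition of a nitrile ylide to an alkyne.

You need the conventions for the numbers before we walk along the path. The level is B3LYP-D3(BJ)/def2-SVP in the gas phase and the energies are given in electronic energy, unless something else is named; a barrier is counted from the complex of the two partners. Bond orders are Wiberg bond orders in the IAO basis and charges are IAO charges.

Keep your eye on two pairs of atoms, C6 with C4 and C9 with C7. 3% into the stretch of the path in which the bonds change, the electronic energy at B3LYP-D3(BJ)/def2-SVP in the gas phase stands at 7.9 kcal/mol above the complex of the two partners; C6-C4 is 2.68 Å long (bond order 0.07), C9-C7 is 2.86 Å long (0.06).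

Where does the transition state lie? The transition state lies at 27% of the stretch of the path in which the bonds change.

How high is that saddle point? The calculation gives a barrier of 11.1 kcal/mol in electronic energy above the complex of the two partners at B3LYP-D3(BJ)/def2-SVP in the gas phase. Beside it stands a barrier of 12.6 kcal/mol in electronic energy above the complex of the two partners at ωB97M-V/def2-TZVP//B3LYP-D3(BJ)/def2-SVP in the gas phase.

And how far have the bond changes come at that saddle point? Judged by how far the bond changes have come at the transition state, 19% on average (under 40% early, over 60% late), the transition state is early; the per cent of the stretch says where it lies on the way, which is another measure. The path has a single stage.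

On the other side of the saddle point, what has become of C6-C4 and C9-C7? 74% into the stretch of the path in which the bonds change, the electronic energy at B3LYP-D3(BJ)/def2-SVP in the gas phase stands at 31.0 kcal/mol below the complex of the two partners; C6-C4 is 2.03 Å long (bond order 0.78), C9-C7 is 1.75 Å long (0.87). The point at 74% of that stretch is not the path's end: its energy stands 58.0 kcal/mol above the minimum at the product end of the path. For this step the calculation finds a reaction energy of -89.0 kcal/mol in electronic energy between the minima at the two ends of the path at B3LYP-D3(BJ)/def2-SVP in the gas phase.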